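`O=C[C:1]([CH:8]=[CH2:6])=[CH2:4].CC(=O)OC[CH:2]=[O:7]`

C1 of the diene bears a formyl group and is joined to the methylene end C4 and to the vinyl carbon C8, whose neighbour C6 is the other methylene end. In the partner, C2 is an aldehyde carbon, double-bonded to O7 and carrying the acetoxymethyl group. Drawn with labels, the step is `O=C[C:1]([CH:8]=[CH2:6])=[CH2:4].CC(=O)OC[CH:2]=[O:7]>>CC(=O)OC[C@H:2]1[CH2:4][C:1](C=O)=[CH:8][CH2:6][O:7]1`. As drawn, from left to right, this step is a hetero-Diels-Alder reaction of a diene with a heterodienophile. Reading the product against the reactants, C4-C2 and C6-O7 form, C1-C8 rises to a double bond, and C4-C1, C8-C6 and C2-O7 each drop to a single bond. At the transition state the reacting atoms form a ring of six atoms, in the exo arrangement with acetoxymethyl as the reference group.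

The forecaster reasoned that the aldehyde group on C1 pulled electron density from the diene. It reasoned that the carbonyl partner was electron-poor too, so neither partner should be activated toward the other. Such a pairing should make a sluggish reaction, with a barrier above that of a simple hydrocarbon cycloaddition. The forecaster reasoned that two pi bonds would be traded for two sigma bonds, one of them a strong carbon-oxygen bond. The forecaster expected a clearly downhill step, but it reasoned that the strong carbonyl pi bond would keep the gain below that of an all-carbon cycloaddition.

For the energies ahead, unless the sentence names something else, read every energy as electronic energy at ωB97M-V/def2-TZVP on geometries from B3LYP-D3(BJ)/def2-SVP in the gas phase and every barrier as measured from the separated molecules. The calculation gives a barrier of 24.5 kcal/mol at ωB97M-V/def2-TZVP//B3LYP-D3(BJ)/def2-SVP in the gas phase, in electronic energy, above the separated molecules. The blind forecast of 27.5 kcal/mol for the barrier in electronic energy above the separated molecules at ωB97M-V/def2-TZVP//B3LYP-D3(BJ)/def2-SVP in the gas phase turned out 3.0 kcal/mol too high.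

A second zero lies in the complex that the two partners form at the reactant end of the path. The climb from that complex comes to a barrier of 27.1 kcal/mol at ωB97M-V/def2-TZVP//B3LYP-D3(BJ)/def2-SVP in the gas phase, in electronic energy, above the complex of the two partners. The two zeros can also be set side by side on the geometry's own level. Counted from the complex of the two partners the barrier in electronic energy at B3LYP-D3(BJ)/def2-SVP in the gas phase is 4.4 kcal/mol higher than counted from the separated molecules. One caution: in a basis of this size each partner borrows the other's basis functions once the two are close, which lowers the complex and the transition state by a few kcal/mol against the separated molecules (basis-set superposition).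

Now the same structures go through other levels. Level after level on the same structures (the saddle point and the minima on both sides, from B3LYP-D3(BJ)/def2-SVP), the barrier in electronic energy above the separated molecules in the gas phase reads 18.3 kcal/mol at B3LYP-D3(BJ)/def2-SVP, 20.8 kcal/mol at M06-2X/6-31G(d), 24.2 kcal/mol at M06-2X/def2-TZVP, 19.0 kcal/mol at PBE0-D3(BJ)/def2-TZVP and 24.5 kcal/mol at ωB97M-V/def2-TZVP. Set against the geometry's own level, going from B3LYP-D3(BJ)/def2-SVP to M06-2X/6-31G(d)//B3LYP-D3(BJ)/def2-SVP, in electronic energy in the gas phase, raises the barrier, counted from the separated molecules, by 2.5 kcal/mol. In a second comparison, going from B3LYP-D3(BJ)/def2-SVP to M06-2X/def2-TZVP//B3LYP-D3(BJ)/def2-SVP, in electronic energy in the gas phase, raises the barrier, counted from the separated molecules, by 5.9 kcal/mol. In a third, going from B3LYP-D3(BJ)/def2-SVP to PBE0-D3(BJ)/def2-TZVP//B3LYP-D3(BJ)/def2-SVP, in electronic energy in the gas phase, moves the barrier, counted from the separated molecules, by 0.7 kcal/mol: the two values count as about the same.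

The step ends with a reaction energy of -29.6 kcal/mol at ωB97M-V/def2-TZVP//B3LYP-D3(BJ)/def2-SVP in the gas phase, in electronic energy, between the minima at the two ends of the path. The same path carries a reaction energy of -27.8 kcal/mol at B3LYP-D3(BJ)/def2-SVP in the gas phase, in electronic energy, between the minima at the two ends of the path. The two sides show a reaction energy of -32.8 kcal/mol at ωB97M-V/def2-TZVP//B3LYP-D3(BJ)/def2-SVP in the gas phase, in electronic energy, between the separate, relaxed molecules of the two sides. The blind forecast of -19.0 kcal/mol for the reaction energy in electronic energy between the separate, relaxed molecules of the two sides at ωB97M-V/def2-TZVP//B3LYP-D3(BJ)/def2-SVP in the gas phase turned out 13.8 kcal/mol too high.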